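Azide and alkyne, one saddle point, several levels: notes for later.

As drawn: `Fc1cccc([N:2]=[N+:9]=[N-:1])c1.CC(=O)[C:7]#[CH:5]>>CC(=O)[c:7]1[n:1][n:9][n:2](-c2cccc(F)c2)[cH:5]1`. N2 is the azide nitrogen that carries the aryl ring, and that ring has a fluorine meta to N2. N9 is the central nitrogen, and N1 is the terminal one, with nothing else on it. On the alkyne, C7 carries the acetyl group and C5 carries just a hydrogen. In the product, N2 is bonded to C5 and N1 to C7, so two bonds form. The acetyl group stays on C7, beside N1, and the aryl ring stays on N2, beside C5. The product ring has five members: three nitrogens and two carbons.

The step drawn here, read from left to right, is a 1,3-dipolar cycloaddition of an azide to an alkyne.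

The saddle point and the minima on both sides were optimised at B3LYP-D3(BJ)/def2-SVP. At the saddle point the reacting atoms form a ring of five atoms. Every other level here is a single point on those geometries. What barrier does each level give? How far apart do the numbers lie, from one basis set to another and from one functional to another?

Energies are given in electronic energy at B3LYP-D3(BJ)/def2-SVP in the gas phase and a barrier is counted from the separated molecules, unless something else is named. The starting number is a barrier of 11.8 kcal/mol at B3LYP-D3(BJ)/def2-SVP in the gas phase, in electronic energy, above the separated molecules.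

Two single points swap the basis set and keep the functional. One of them comes out as a barrier of 10.5 kcal/mol at B3LYP-D3(BJ)/6-31G(d)//B3LYP-D3(BJ)/def2-SVP in the gas phase, in electronic energy, above the separated molecules. The other comes out as a barrier of 14.9 kcal/mol at B3LYP-D3(BJ)/def2-TZVP//B3LYP-D3(BJ)/def2-SVP in the gas phase, in electronic energy, above the separated molecules.

Next, two single points swap the functional and keep the basis set. The calculation has a barrier of 11.5 kcal/mol at PBE0-D3(BJ)/def2-SVP//B3LYP-D3(BJ)/def2-SVP in the gas phase, in electronic energy, above the separated molecules for the first of these. The second comes to a barrier of 15.8 kcal/mol at ωB97X-D/def2-SVP//B3LYP-D3(BJ)/def2-SVP in the gas phase, in electronic energy, above the separated molecules. One level remains, with both functional and basis set swapped, and it stands at a barrier of 17.3 kcal/mol at M06-2X/6-311+G(d,p)//B3LYP-D3(BJ)/def2-SVP in the gas phase, in electronic energy, above the separated molecules.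

Now the reaction energies, in the same sequence. The geometry's own level has a -77.1 kcal/mol reaction energy at B3LYP-D3(BJ)/def2-SVP in the gas phase, in electronic energy, between the separate, relaxed molecules of the two sides. The two basis set swaps have a -78.7 kcal/mol reaction energy at B3LYP-D3(BJ)/6-31G(d)//B3LYP-D3(BJ)/def2-SVP in the gas phase, in electronic energy, between the separate, relaxed molecules of the two sides and a -69.4 kcal/mol reaction energy at B3LYP-D3(BJ)/def2-TZVP//B3LYP-D3(BJ)/def2-SVP in the gas phase, in electronic energy, between the separate, relaxed molecules of the two sides. The two functional swaps have a -86.4 kcal/mol reaction energy at PBE0-D3(BJ)/def2-SVP//B3LYP-D3(BJ)/def2-SVP in the gas phase, in electronic energy, between the separate, relaxed molecules of the two sides and a -83.9 kcal/mol reaction energy at ωB97X-D/def2-SVP//B3LYP-D3(BJ)/def2-SVP in the gas phase, in electronic energy, between the separate, relaxed molecules of the two sides. The remaining level has a -76.8 kcal/mol reaction energy at M06-2X/6-311+G(d,p)//B3LYP-D3(BJ)/def2-SVP in the gas phase, in electronic energy, between the separate, relaxed molecules of the two sides.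

Back to the barrier, this time as shifts against the geometry's own level, basis set swaps again at the start.

From B3LYP-D3(BJ)/def2-SVP to B3LYP-D3(BJ)/6-31G(d)//B3LYP-D3(BJ)/def2-SVP the barrier, counted from the separated molecules, falls by 1.3 kcal/mol; both barriers are in electronic energy in the gas phase. Then the other basis set: from B3LYP-D3(BJ)/def2-SVP to B3LYP-D3(BJ)/def2-TZVP//B3LYP-D3(BJ)/def2-SVP the barrier, counted from the separated molecules, rises by 3.1 kcal/mol; both barriers are in electronic energy in the gas phase.

On to the functional swaps. From B3LYP-D3(BJ)/def2-SVP to PBE0-D3(BJ)/def2-SVP//B3LYP-D3(BJ)/def2-SVP the barrier, counted from the separated molecules, moves by 0.3 kcal/mol: the two values count as about the same; both barriers are in electronic energy in the gas phase. The next one reads as a separate entry in my notes: from B3LYP-D3(BJ)/def2-SVP to ωB97X-D/def2-SVP//B3LYP-D3(BJ)/def2-SVP the barrier, counted from the separated molecules, rises by 4.0 kcal/mol; both barriers are in electronic energy in the gas phase.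

That leaves the level with both swaps: from B3LYP-D3(BJ)/def2-SVP to M06-2X/6-311+G(d,p)//B3LYP-D3(BJ)/def2-SVP the barrier, counted from the separated molecules, rises by 5.5 kcal/mol; both barriers are in electronic energy in the gas phase.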